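Question: when the two molecules of this step combine, how long are the two new bonds at the transition state, where on the path does that transition state stand, and how high is the barrier?

The forecaster saw only the structures, the bonds that change, the level and the medium, and no number of the calculation. As drawn, from left to right, this step is a [2+2] cycloaddition of two ketenes to a 4-alkylidene beta-lactone (the diketene type). Partner A is `C=[C:5]=[O:6]`, which bears C5 and O6, and partner B is `CO[CH:7]=[C:8]=O`, which bears C7 and C8.

The drawn product settles what has to happen. Its ring has four atoms, in the sequence C5, O6, C8 and C7. An exocyclic methylene stands on C5, a carbonyl oxygen stands on C8, and the methoxy group and one hydrogen stand on C7. Partner A brings its carbon-oxygen double bond to the ring, and partner B brings its carbon-carbon double bond. Two bonds form, C7-C5 and C8-O6. C7-C8 drops to a single bond, and C5-O6 drops to a single bond in the same step.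

From the structures alone, the forecaster reasoned that the methoxy group would enrich C7 and make it the natural nucleophilic end, but that reason is mistaken: the methoxy group donates towards the far carbon, C8, and C7 is nucleophilic through the ketene's own polarisation. It expected the ketene carbon C5 to be strongly electrophilic. The forecaster argued that C7-C5 should be well advanced at the transition state. It expected C8-O6 to stay long, with a weakly nucleophilic carbonyl oxygen closing onto C8. The forecaster reasoned that the methoxy group would ease the ring closure at C8. It expected the forging of a four-membered ring from two cumulenes by a twisted approach to keep the barrier up all the same. The forecaster concluded that the transition state would be neither product-like nor reactant-like and would be central in position.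

The geometry comes next. The optimised saddle point has C7-C5 at 1.95 Å at the transition state. On that distance, the forecast of 2.02 Å for C7-C5 is 0.07 Å longer than the calculated value and counts as a hit. The other new contact of the ring comes out in the calculation as C8-O6 at 2.36 Å. The forecast of 2.50 Å for C8-O6 is 0.14 Å longer than the calculated value and counts as a hit. The path runs on to C7-C5 at 1.53 Å at the product end of the path and C8-O6 at 1.39 Å.

Lengths alone leave the position on the path open, and the answer needs a measure of bonding: the bond orders are of Wiberg's kind, in the IAO basis and the charges are IAO charges, at B3LYP-D3(BJ)/def2-SVP. For the two new bonds the computed values are a C7-C5 bond order of 0.40 at the transition state and a C8-O6 bond order of 0.14. The two bonds drawn double in the partners stand at a C7-C8 bond order of 1.28 and a C5-O6 bond order of 1.63. Along the path the bonds change in one stage, and along the path C8-O6 lags behind C7-C5. In terms of progress, C7-C5 stands at 42% of its change in bond order at the transition state, and C8-O6 stands at 14% of its change in bond order. The two forming bonds have made 28% of their change in bond order on average. The blind forecast that the transition state would be central does not hold: the transition state is early.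

What remains is the energy of the step, and the convention has to be fixed before any value is given. Barriers are counted from the separated molecules; unless something else is named they are given in electronic energy, in the gas phase, at ωB97M-V/def2-TZVP//B3LYP-D3(BJ)/def2-SVP. The height of the saddle point has two parts: what the partners pay to take on their shapes, and what they receive from each other once they are in those shapes. On the cost of reshaping, the electronic distortion energy of partner A at B3LYP-D3(BJ)/def2-SVP in the gas phase, 14.9 kcal/mol, is larger than that of partner B, 11.3 kcal/mol. In the balance at the saddle point, the 14.9 kcal/mol of electronic energy to distort partner A, the 11.3 kcal/mol of electronic energy to distort partner B and the electronic interaction energy of -13.1 kcal/mol between them add up to the barrier of 13.1 kcal/mol in electronic energy above the separated molecules at B3LYP-D3(BJ)/def2-SVP in the gas phase.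

Which way do the electrons go between the partners? The frontier orbitals in question are the HOMO of partner B at -5.7 eV at B3LYP-D3(BJ)/def2-SVP and the LUMO of partner A at -1.1 eV at B3LYP-D3(BJ)/def2-SVP. The gap from the HOMO of partner B to the LUMO of partner A at B3LYP-D3(BJ)/def2-SVP, 4.6 eV, is smaller than the gap from the HOMO of partner A to the LUMO of partner B at B3LYP-D3(BJ)/def2-SVP, 5.0 eV. Between the two molecules, partner B has given up 0.33 e of charge at the transition state, and partner A has taken up 0.33 e of charge at the transition state.

The saddle point and the separated molecules have also been placed in continuum models of two solvents. Going from the gas phase to the SMD (solvation model based on density) continuum model of acetonitrile at B3LYP-D3(BJ)/def2-SVP, in electronic energy, lowers the barrier, counted from the separated molecules, by 2.7 kcal/mol. Going from the gas phase to the SMD (solvation model based on density) continuum model of toluene at B3LYP-D3(BJ)/def2-SVP, in electronic energy, lowers the barrier, counted from the separated molecules, by 1.4 kcal/mol.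

Over the whole step the calculation has a reaction energy in electronic energy between the separate, relaxed molecules of the two sides at ωB97M-V/def2-TZVP//B3LYP-D3(BJ)/def2-SVP in the gas phase that comes to -36.0 kcal/mol. Last comes the height of the climb itself, across the methods applied to the same structures. With the saddle point and the minima on both sides kept as optimised at B3LYP-D3(BJ)/def2-SVP, the barrier in electronic energy above the separated molecules in the gas phase comes to 13.1 kcal/mol at B3LYP-D3(BJ)/def2-SVP, 16.3 kcal/mol at B3LYP/6-31G(d), 16.5 kcal/mol at M06-2X/def2-TZVP, 17.2 kcal/mol at ωB97X-D/def2-TZVP and 15.9 kcal/mol at ωB97M-V/def2-TZVP. The blind forecast of 26.0 kcal/mol for the barrier in electronic energy above the separated molecules at ωB97M-V/def2-TZVP//B3LYP-D3(BJ)/def2-SVP in the gas phase lies 10.1 kcal/mol over the calculated value.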